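`Clc1ccccc1/[CH:5]=[CH:3]\[CH2:2][O:6][C:8]#[N:7]`

Six atoms make up the ring in which the bonds change: O6, C2, C3, C5, N7 and C8. I write the step out in full. `Clc1ccccc1/[CH:5]=[CH:3]\[CH2:2][O:6][C:8]#[N:7]>>Clc1ccccc1[C@H:5]([N:7]=[C:8]=[O:6])[CH:3]=[CH2:2]`

Now I read it. O6 is bonded to C2 and to C8. C8 is triple-bonded to N7. C2 is joined to C3, and C3 is double-bonded to C5, the carbon that carries the chlorinated benzene ring. On the right, N7 is bonded to C5 and C2 is a terminal methylene end. So N7-C5 forms and O6-C2 breaks. C3-C5 drops to a single bond. C2-C3 rises to a double bond. C8-O6 rises to a double bond. N7-C8 drops to a double bond. All of this runs through one saddle point.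

The step drawn here, read from left to right, is a [3,3]-sigmatropic rearrangement of an allylic cyanate or thiocyanate to an isocyanate or isothiocyanate.

My questions are plain. How high is the barrier? From which point do I count it? How far does the number move with the level? And how far with the medium?

I need a convention for the energies. The setting, unless another is named: electronic energy, ωB97M-V/def2-TZVP//B3LYP-D3(BJ)/def2-SVP, the gas phase; a barrier is measured from the reactant at its lowest located minimum.

I start with that count, and the calculation arrives at a barrier of 23.3 kcal/mol at ωB97M-V/def2-TZVP//B3LYP-D3(BJ)/def2-SVP in the gas phase, in electronic energy, above the reactant at its lowest located minimum.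

The minimum at the reactant end of the path is a starting point of its own. I count from that one too. This count comes to a barrier of 23.3 kcal/mol at ωB97M-V/def2-TZVP//B3LYP-D3(BJ)/def2-SVP in the gas phase, in electronic energy, above the minimum at the reactant end of the path.

Next I keep the geometries and change only the level. One set of structures, the saddle point and the minima on both sides as optimised at B3LYP-D3(BJ)/def2-SVP, gives a barrier in electronic energy above the reactant at its lowest located minimum in the gas phase of 17.8 kcal/mol at B3LYP-D3(BJ)/def2-SVP, 27.4 kcal/mol at M06-2X/6-31G(d), 21.7 kcal/mol at PBE0-D3(BJ)/def2-SVP, 20.1 kcal/mol at PBE0-D3(BJ)/def2-TZVP and 23.3 kcal/mol at ωB97M-V/def2-TZVP.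

I take the level of the geometries as my yardstick and go through the others one at a time. With B3LYP-D3(BJ)/def2-SVP as the reference, M06-2X/6-31G(d)//B3LYP-D3(BJ)/def2-SVP gives a barrier, counted from the reactant at its lowest located minimum, that is 9.6 kcal/mol higher, in electronic energy in the gas phase. Now the next one. With B3LYP-D3(BJ)/def2-SVP as the reference, PBE0-D3(BJ)/def2-SVP//B3LYP-D3(BJ)/def2-SVP gives a barrier, counted from the reactant at its lowest located minimum, that is 3.9 kcal/mol higher, in electronic energy in the gas phase. One more remains on this yardstick. With B3LYP-D3(BJ)/def2-SVP as the reference, PBE0-D3(BJ)/def2-TZVP//B3LYP-D3(BJ)/def2-SVP gives a barrier, counted from the reactant at its lowest located minimum, that is 2.3 kcal/mol higher, in electronic energy in the gas phase.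

The medium is my last question. I try one solvent under two continuum models. The barrier, counted from the reactant at its lowest located minimum, falls by 1.2 kcal/mol on the way from the gas phase into a conductor-like polarizable continuum model of acetonitrile, at B3LYP-D3(BJ)/def2-SVP, in electronic energy. The second model is next. The barrier, counted from the reactant at its lowest located minimum, falls by 1.2 kcal/mol on the way from the gas phase into the SMD (solvation model based on density) continuum model of acetonitrile, at B3LYP-D3(BJ)/def2-SVP, in electronic energy.

I swap the solvent and repeat both models. The barrier, counted from the reactant at its lowest located minimum, moves by 0.6 kcal/mol, which counts as about the same, on the way from the gas phase into a conductor-like polarizable continuum model of toluene, at B3LYP-D3(BJ)/def2-SVP, in electronic energy. Then the second model again. The barrier, counted from the reactant at its lowest located minimum, moves by 0.8 kcal/mol, which counts as about the same, on the way from the gas phase into the SMD (solvation model based on density) continuum model of toluene, at B3LYP-D3(BJ)/def2-SVP, in electronic energy.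

Where does the step lead? It ends at `C=C[C@@H](N=C=O)c1ccccc1Cl`.

The step has a -24.2 kcal/mol reaction energy at ωB97M-V/def2-TZVP//B3LYP-D3(BJ)/def2-SVP in the gas phase, in electronic energy, between the minima at the two ends of the path.

The step has a -26.9 kcal/mol reaction energy at B3LYP-D3(BJ)/def2-SVP in the gas phase, in electronic energy, between the minima at the two ends of the path.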